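A: Start from the reactant as drawn, `C/[CH:3]=[C:5](\O)C[NH:6][C:9]#N`. C3 and C5 share a double bond. C3 carries a methyl group and a hydrogen; C5 carries a hydroxyl group and a methylene group. That methylene leads to N6, and N6 holds a hydrogen and the cyano carbon C9.

B: And the other side of the arrow?

A: The product is `C[CH:3]([C:9]#N)[C:5]1(O)C[NH:6]1`. The cyano group now sits on C3, and N6 is bonded to C5. With the methylene carbon, these two atoms close a three-membered ring.

B: Then list the bonds by label.

A: C3-C9 forms. N6-C5 forms. N6-C9 breaks. C5-C3 drops to a single bond.

B: All in the same step, then. What do the reacting atoms look like at the saddle point?

A: There C3, C5, N6 and C9 form a ring of four atoms. The cyano carbon passes from N6 to C3 across that ring while N6 turns to C5.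

B: Where do the structures come from?

A: The saddle point and the minima on both sides were optimised at B3LYP-D3(BJ)/def2-SVP. Every other level is a single point on those structures.

B: So two things are open. How high is the climb? And how differently does the number come out at the other levels?

A: Before any energy, the convention: the level is B3LYP-D3(BJ)/def2-SVP in the gas phase and the energies are given in electronic energy, unless something else is named; a barrier is counted from the minimum at the reactant end of the path.

B: Take the shifts before the barriers. What is the share of the dispersion term?

A: On that point, at B3LYP-D3(BJ)/def2-SVP, in electronic energy, the D3(BJ) dispersion term lowers the barrier, counted from the minimum at the reactant end of the path, by 1.4 kcal/mol.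

B: And with the other functional and its own basis set?

A: According to the single points, in electronic energy in the gas phase, the change from B3LYP-D3(BJ)/def2-SVP to M06-2X/def2-TZVP//B3LYP-D3(BJ)/def2-SVP raises the barrier, counted from the minimum at the reactant end of the path, by 1.9 kcal/mol.

B: Now the barriers themselves, level by level.

A: For this cyano transfer with ring closure, the barrier in electronic energy above the minimum at the reactant end of the path in the gas phase, always with the saddle point and the minima on both sides as optimised at B3LYP-D3(BJ)/def2-SVP, comes to 69.5 kcal/mol at B3LYP-D3(BJ)/def2-SVP, 71.0 kcal/mol at B3LYP/def2-SVP and 71.4 kcal/mol at M06-2X/def2-TZVP.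

B: One question remains. How does the product minimum lie against the reactant minimum?

A: With the geometry's own level, the calculation finds a reaction energy in electronic energy between the minima at the two ends of the path at B3LYP-D3(BJ)/def2-SVP in the gas phase that comes to 11.5 kcal/mol.

B: And once the dispersion term is left out?

A: Those single points yield a reaction energy in electronic energy between the minima at the two ends of the path at B3LYP/def2-SVP//B3LYP-D3(BJ)/def2-SVP in the gas phase that comes to 12.6 kcal/mol.

B: And the third level?

A: The computed value there is a reaction energy in electronic energy between the minima at the two ends of the path at M06-2X/def2-TZVP//B3LYP-D3(BJ)/def2-SVP in the gas phase that comes to 5.6 kcal/mol.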